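`c1cc(OC)[c:8]c(N(C[CH:7]=[CH2:6])C(c2cc(cc3cccnc32)C(F)(F)c2cncnc2)=O)n1`

The bonds to read off are C7-C8 and C6-C7 in `c1cc(OC)[c:8]c(N(C[CH:7]=[CH2:6])C(c2cc(cc3cccnc32)C(F)(F)c2cncnc2)=O)n1>>c1c(cncn1)C(c1cc(c2ncccc2c1)C(=O)N1c2nccc([c:8]2[C@H:7]([CH2:6])C1)OC)(F)F`. C7-C8 forms, C6-C7 turns into a single bond, and no bond breaks as drawn. Read left to right, the step is a five-membered ring closure by an aryl radical onto an allyl group. In the reactant, C8 is the radical carbon of a pyridine ring, bonded to the carbon that bears the methoxy group and to the carbon that bears the amide nitrogen. That nitrogen also carries the allyl group, whose methylene is bonded to C7, and C6 is the terminal alkene carbon. The carbonyl group on the same nitrogen links it to a quinoline ring, which bears the difluoromethylene bridge to a pyrimidine ring. In the product, C7 bears a hydrogen and C6 is a methylene radical; the new ring contains C7, C8, the nitrogen-bearing ring carbon, the amide nitrogen and the allyl methylene. How close do C7 and C8 stand at the saddle point? How far has C6-C7 changed there? The transition state shows C7-C8 at 2.33 Å at the saddle point and C6-C7 at 1.34 Å at the saddle point. Beside these stand C6-C7 at 1.32 Å at the start of the path, C6-C7 at 1.49 Å in the path's last minimum and C7-C8 at 1.52 Å at the path's product end. How large is the barrier, and where does the step come out? For the energies, values are gas-phase electronic energy, counted from the path's first minimum. A neural network potential named OrbMol v2 produced both geometries and energies. Closure of the ring has a barrier of 1.1 kcal/mol. The step comes out with a reaction energy that comes to -36.7 kcal/mol from start to end of the path. A single starting conformer lies behind the barrier. The potential mimics ωB97M-V in def2-TZVPD.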